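`C[Si](C)(C)[C:6]1=[C:5](C)[C:8](=O)[C:1](=[O:4])[O:9]1`

A trimethylsilyl group sits on C6 and a methyl group on C5, the two ends of the carbon-carbon double bond in the ring: `C[Si](C)(C)[C:6]1=[C:5](C)[C:8](=O)[C:1](=[O:4])[O:9]1>>C[Si](C)(C)[C:6]([C:5](C)=[C:8]=O)=[O:9].[C-:1]#[O+:4]`. As drawn, from left to right, this step is a loss of carbon monoxide from a furan-2,3-dione to an alpha-oxoketene.

The starting molecule is `C[C:5]1=[C:6]([Si](C)(C)C)[O:9][C:1](=[O:4])[C:8]1=O`, a five-membered ring made of C6, C5, C8, C1 and O9. Beside C5 stands C8, a ring ketone carbon. Its oxygen carries no label, and it stays on C8 as a double bond on both sides of the arrow. Next in the ring comes C1, which bears O4 as a second carbonyl group. C1 is also joined to the ring oxygen O9, so C1 and O9 are the ester link of the ring. O9 closes the ring by its bond to C6. The two carbonyl carbons are direct neighbours, and C1 has no substituent beyond O4, C8 and O9.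

Two bonds break, O9-C1 and C1-C8. These are the two ring bonds at C1, so the ring opens and C1 departs with O4. No bond forms between atoms that were apart in the starting ring. C1-O4 rises to a triple bond, with a formal negative charge drawn on C1 and a formal positive charge on O4. What remains is an open chain, `C[C:5](=[C:8]=O)[C:6](=[O:9])[Si](C)(C)C`. O9-C6 rises to a double bond, which makes C6 a ketone carbon bearing the silicon group. C5-C6 drops to a single bond. C8-C5 rises to a double bond, which gives the ketene unit, with the methyl group on C5.

Gas phase, electronic energies, barriers from the reactant at its lowest located minimum; the geometries come from B3LYP-D3(BJ)/def2-SVP. At B3LYP-D3(BJ)/def2-SVP this step's barrier is 34.9 kcal/mol, at B3LYP-D3(BJ)/def2-TZVP 31.7 kcal/mol: a move by -3.2 kcal/mol. In its class, 219 steps computed alike, the same change comes to -3.4 kcal/mol in the median and to between -4.3 kcal/mol and -2.9 kcal/mol in eight of ten: this step lies inside that span. What to allow for on a next step of this class computed alike: 0.9 kcal/mol around the barrier at B3LYP-D3(BJ)/def2-SVP with the class's median added, as in eight of ten or more of these steps. This step's own sum, 31.5 kcal/mol, misses its barrier at B3LYP-D3(BJ)/def2-TZVP by 0.2 kcal/mol: within the allowance.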